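On seeing the two structures, the forecaster pictured a nitrile oxide adding across a substituted alkene to close a five-membered ring. The forecaster reasoned that the methoxy group on one alkene carbon and the nitro group on the other would polarise the double bond. It reasoned that the pairing under study would set like-natured ends of the two molecules against each other. From that the forecaster inferred that the two new bonds should develop at nearly the same pace, and that the carbon-carbon contact should be only slightly tighter than the carbon-oxygen contact. For the barrier, the forecaster expected the usual range for additions of this kind, and it thought that the unfavourable pairing and the cost of joining two molecules would push the value up. The forecaster judged that both new bonds would still be long while both molecules would already be bent out of shape, and it concluded that the transition state would lie in the middle of the reaction coordinate.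

The drawn reaction is `C=C[C:4]#[N+:3][O-:9].CO/[CH:8]=[CH:6]/[N+](=O)[O-]>>C=C[C:4]1=[N:3][O:9][C@H:6]([N+](=O)[O-])[C@H:8]1OC`. In the naming used below, partner A is `C=C[C:4]#[N+:3][O-:9]`, which bears N3, C4 and O9, and partner B is `CO/[CH:8]=[CH:6]/[N+](=O)[O-]`, which bears C6 and C8. C4-C8 forms and O9-C6 forms, and with N3 these atoms make up the ring of five at the saddle point. The product `C=C[C:4]1=[N:3][O:9][C@H:6]([N+](=O)[O-])[C@H:8]1OC` keeps the vinyl group on C4, the methoxy group on C8 and the nitro group on C6.

The geometry comes before any energy. The optimised saddle point has a C4-C8 distance of 2.04 Å at the transition state. On this contact, the forecast of 2.18 Å for C4-C8 was 0.14 Å too long, which counts as a hit. The second contact is the one from the oxygen end of partner A, and the calculation finds an O9-C6 distance of 2.27 Å. The forecast of 2.28 Å for O9-C6 was 0.01 Å too long, which counts as a hit. The saddle point carries a single imaginary frequency of 491i cm-1, and within that motion C4-C8 makes up 73% of the stretching of the two forming bonds in the imaginary mode.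

What it costs to bring the two molecules into this arrangement is the next question, and it needs a convention: unless something else is named, an energy here is a free energy (harmonic, 1 M) at ωB97M-V/def2-TZVP on geometries from B3LYP-D3(BJ)/def2-SVP in the gas phase, and a barrier is counted from the separated molecules. Split into its parts, the approach takes 22.7 kcal/mol of electronic energy to distort partner A into its transition-state shape at B3LYP-D3(BJ)/def2-SVP in the gas phase. The alkene side takes 9.6 kcal/mol of electronic energy to distort partner B into its transition-state shape at B3LYP-D3(BJ)/def2-SVP in the gas phase. Against these stands an electronic interaction energy of -19.9 kcal/mol between the two distorted partners at the transition state at B3LYP-D3(BJ)/def2-SVP in the gas phase. The choice of functional is a separate matter for the height of the saddle point: with the saddle point and the minima on both sides kept as optimised at B3LYP-D3(BJ)/def2-SVP, the barrier in free energy (harmonic, 1 M) above the separated molecules in the gas phase comes to 24.1 kcal/mol at B3LYP-D3(BJ)/def2-SVP, 27.6 kcal/mol at M06-2X/6-31G(d), 27.0 kcal/mol at PBE0-D3(BJ)/def2-TZVP, 31.9 kcal/mol at ωB97X-D/def2-TZVP and 29.2 kcal/mol at ωB97M-V/def2-TZVP. For the height of the climb, the blind forecast of 24.0 kcal/mol for the barrier in free energy (harmonic, 1 M) above the separated molecules at ωB97M-V/def2-TZVP//B3LYP-D3(BJ)/def2-SVP in the gas phase was 5.2 kcal/mol too low. The ring closure itself comes with a -28.8 kcal/mol reaction energy in free energy (harmonic, 1 M) between the separate, relaxed molecules of the two sides at ωB97M-V/def2-TZVP//B3LYP-D3(BJ)/def2-SVP in the gas phase.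

There remains the place of the saddle point between the two ends of the path, which is read from bond orders; charges are IAO charges and bond orders are Wiberg bond orders in the IAO basis, at B3LYP-D3(BJ)/def2-SVP. By that count, C4-C8 has covered 41% of the way to its product bond order at the transition state, and O9-C6 has covered 23% of the way to its product bond order. On average the two forming bonds stand at 32% of their change in bond order. As to where this puts the saddle point, the blind forecast that the transition state would be central does not hold: the transition state is early.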